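`CC1(C)CC(=O)[N-:4][N+:7]1=[CH2:2].C/[CH:1]=[N:5]/C`

Two bonds have to be made, C2-C1 and N4-N5, in the step `CC1(C)CC(=O)[N-:4][N+:7]1=[CH2:2].C/[CH:1]=[N:5]/C>>CC1(C)CC(=O)[N:4]2[N:7]1[CH2:2][C@@H:1](C)[N:5]2C`. C2-N7 drops to a single bond and C1-N5 drops to a single bond, and both pairs of atoms stay joined. The step drawn here, read from left to right, is a 1,3-dipolar cycloaddition of an azomethine imine to an imine. This way round is one of two ways in which these two partners could add; calculation alone does not settle which way such partners take in an experiment. Partner A is `[CH2:2]=[N+:7]1[N-:4]C(=O)CC1(C)C`, which bears C2, N4 and N7, and partner B is `C/[CH:1]=[N:5]/C`, which bears C1 and N5.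

In partner A, C2 is a methylene end on N7, which carries the positive charge, and N4 carries the negative charge next to the carbonyl carbon. N7 is also joined to a ring carbon with two methyl groups. In partner B, C1 and N5 each bear one methyl group. The product keeps the five-membered ring of partner A and adds a second five-membered ring. Do the two new bonds close in a single event, and if so, does one of them get there sooner? Which partner sends charge to which, and what does it cost to bend each of them into shape?

As for the path, the path has a single stage, and the saddle point is central. At the saddle point the calculation finds lengths of 1.86 Å for C2-C1 and 2.39 Å for N4-N5 at the transition state. The finished ring has a C2-C1 distance of 1.54 Å at the product end of the path and an N4-N5 distance of 1.41 Å. Charges are IAO charges and bond orders are Wiberg bond orders in the IAO basis, at B3LYP-D3(BJ)/def2-SVP. As for the sequence, along the path C2-C1 changes before N4-N5. Looking at bond orders, the bond order of N4-N5 at the transition state, 0.27, is smaller than that of C2-C1, 0.58. Along that road, C2-C1 has covered 59% of the way to its product bond order at the transition state, and N4-N5 has covered 27% of the way to its product bond order. The two drawn double bonds show a C2-N7 bond order of 1.24 and a C1-N5 bond order of 1.40.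

For the charge, partner A has given up 0.07 e of charge at the transition state, and partner B has taken up 0.07 e of charge at the transition state. The atom N4 carries -0.36 e on N4 at the reactant end of the path and -0.26 e on N4 at the transition state.

Now the climb. Unless something else is named, barriers are counted from the complex of the two partners and given in electronic energy, in the gas phase, at ωB97M-V/def2-TZVP//B3LYP-D3(BJ)/def2-SVP. The path computed for this step runs through the exo saddle point. The calculation gives a barrier that comes to 32.9 kcal/mol in electronic energy above the complex of the two partners at ωB97M-V/def2-TZVP//B3LYP-D3(BJ)/def2-SVP in the gas phase. Bending the partners into shape comes next: the electronic distortion energy of partner B at B3LYP-D3(BJ)/def2-SVP in the gas phase, 21.0 kcal/mol, is larger than that of partner A, 16.9 kcal/mol. Set against that distortion is an electronic interaction energy of -17.7 kcal/mol between the two distorted partners at the transition state at B3LYP-D3(BJ)/def2-SVP in the gas phase. The step ends with a reaction energy of -4.7 kcal/mol in electronic energy between the minima at the two ends of the path at ωB97M-V/def2-TZVP//B3LYP-D3(BJ)/def2-SVP in the gas phase.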